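`CC[C:6]#[N+:9][CH2-:5].COC(=O)O[CH:3]=[CH2:7]>>CC[C:6]1=[N:9][CH2:5][CH2:7][C@@H:3]1OC(=O)OC`

`[CH:6]#[N+:9][CH2-:5].COC(=O)O[CH:3]=[CH2:7]>>COC(=O)O[C@@H:3]1[CH:6]=[N:9][CH2:5][CH2:7]1`

The pair shown is made of two reactions of a single class: each time, from left to right as drawn, a 1,3-dipolar cycloaddition of a nitrile ylide to an alkene.

The ethyl member and the hydrogen member differ at a single place: C6 carries an ethyl group in the ethyl member and a hydrogen atom in the hydrogen member. Each left-hand side holds two molecules. One is the nitrile ylide, in which C6 is triple-bonded to N9 and N9 is bonded to the methylene carbon C5, with a positive formal charge on N9 and a negative one on C5. The other is the alkene, with C3 doubly bonded to C7 and a methyl carbonate group attached through oxygen to C3. Each right-hand side holds one molecule, a five-membered ring of C6, N9, C5, C7 and C3. The ring contains two bonds absent from the left-hand side, C6-C3 and C5-C7. C3-C7 drops to a single bond. The carbon-nitrogen triple bond of the ylide appears as a double bond in the ring, and both formal charges are gone. C3 is drawn as a stereocentre. The varied group sits directly on C6, an atom whose bonds change, on both sides: on the left at the end of the triple bond, on the right on the ring carbon bonded to C3.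

Structures are not part of the comparison: reactants and products are those optimised at B3LYP-D3(BJ)/def2-SVP for both levels; both reaction energies are defined alike: the difference between the separate, relaxed molecules of the two sides, with the left-hand side subtracted; lower means further towards the negative; at 1.0 kcal/mol or less apart, two reaction energies are too close to call; the four reaction energies are electronic energies, computed for the gas phase.

The ethyl member has a reaction energy of -65.6 kcal/mol at B3LYP/def2-SVP, the hydrogen member one of -64.0 kcal/mol; the difference comes to 1.6 kcal/mol, and the lower value belongs to the ethyl member.

At B3LYP-D3(BJ)/def2-SVP the ethyl member shows a reaction energy of -72.4 kcal/mol, the hydrogen member one of -69.4 kcal/mol, so that the ethyl member lies 3.0 kcal/mol lower.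

The difference, the hydrogen member's reaction energy less the ethyl member's, is what a formal exchange would cost or give: the hydrogen member's reaction forwards together with the ethyl member's backwards.

As the level changes, the ethyl member's reaction energy shifts by -6.8 kcal/mol, the hydrogen member's by -5.4 kcal/mol; the difference was +1.6 kcal/mol and becomes +3.0 kcal/mol: a change of 1.4 kcal/mol.

Within the class (328 counted pairs from 315 reactions), a pair's difference changes by a median of 0.7 kcal/mol, against 7.4 kcal/mol for a reaction energy alone, both as sizes; in eight pairs out of ten the change is 1.3 kcal/mol or less; a lower member can be named at B3LYP/def2-SVP in 192 pairs: at B3LYP-D3(BJ)/def2-SVP the same member is lower in 170, the other in 2, and the call is too close in 20; this pair was itself counted for the class.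

Looking ahead to the next pair of this class, carry the difference at B3LYP/def2-SVP over unchanged; eight times out of ten the difference at B3LYP-D3(BJ)/def2-SVP lies within 1.3 kcal/mol of that; the ranking is kept in 170 of 192 ranked pairs; one reaction energy alone shifts by 7.4 kcal/mol in the median, at least double the 0.7 kcal/mol of a difference; the 1.3 kcal/mol reflects how the differences scatter, not how accurate either level is.

The rule, applied to this pair, misses by 1.4 kcal/mol, outside the 1.3 kcal/mol allowed; at B3LYP/def2-SVP as at B3LYP-D3(BJ)/def2-SVP, the lower reaction energy belongs to the ethyl member.

How often such an estimate holds was counted on some computed cases of the class; for further cases it may hold less often.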